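Notes to self on the fork between the diene `Cl/[CH:2]=[CH:8]/[CH:10]=[CH2:3]` and the fluoroquinone `O=C1C=CC(=O)[CH:11]=[C:7]1F`. Start with what the drawings give. The diene carries chlorine on C2, while the other terminus, C3, is a plain methylene end. The quinone has two ring double bonds. One is C7-C11, with fluorine on C7 and a hydrogen on C11. Relabelled as `O=C1C=C(F)C(=O)[CH:6]=[CH:5]1`, the other is C5-C6, both carbons bearing hydrogen, with C6 next to the carbonyl that neighbours the fluorinated carbon. Every one of these four carbons sits beside a carbonyl group.

So there are three binary choices and eight paths: which double bond of the quinone reacts, which of its ends meets the chlorinated C2, and endo or exo. In each path two new carbon-carbon bonds form, C10-C8 rises to a double bond while C2-C8, C3-C10 and the reacting quinone bond (C7-C11 or C5-C6) drop to single bonds, and the reacting atoms form a ring of six atoms at the transition state. Path 5 (endo) and path 6 (exo) make C3-C7 and C2-C11, as in `Cl/[CH:2]=[CH:8]/[CH:10]=[CH2:3].O=C1C=CC(=O)[CH:11]=[C:7]1F>>O=C1C=CC(=O)[C@H:11]2[C@@H:2](Cl)[CH:8]=[CH:10][CH2:3][C@@:7]12F`. Path 7 (endo) and path 8 (exo) turn the diene round and make C3-C11 and C2-C7, putting chlorine and fluorine on adjacent carbons. Path 3 (endo) and path 4 (exo) use the unfluorinated bond and make C3-C6 and C2-C5. Path 1 (endo) and path 2 (exo) make C3-C5 and C2-C6.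

Questions to carry along: how far apart are the two forming bonds at each saddle point? How high is each barrier? What does the charge on C3 look like from path to path?

Housekeeping on terms: by bond order is meant the Wiberg bond order in the IAO basis, by charge the IAO charge, at B3LYP-D3(BJ)/def2-SVP. On position, the transition state is early in all eight paths.

Geometry, fluorinated bond to begin with. On the endo side, C3-C7 at the transition state of path 5, 2.14 Å, is shorter than C2-C11, 2.26 Å. For its exo partner, C2-C11 at the transition state of path 6, 2.31 Å, is longer than C3-C7, 2.14 Å. With the diene turned round, C2-C7 at the transition state of path 7, 2.51 Å, is longer than C3-C11, 2.00 Å, and C3-C11 is further along than C2-C7 at the transition state of path 7. In the exo version, C2-C7 at the transition state of path 8, 2.41 Å, is longer than C3-C11, 2.09 Å.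

Now the unfluorinated bond. The saddle point of the endo approach shows C3-C6 at 2.14 Å and C2-C5 at 2.31 Å at the transition state of path 3. The exo one shows C3-C6 at 2.17 Å and C2-C5 at 2.33 Å at the transition state of path 4. For the other orientation, C2-C6 at the transition state of path 2, 2.39 Å, is longer than C3-C5, 2.12 Å. Finally, C3-C5 at the transition state of path 1, 2.07 Å, is shorter than C2-C6, 2.40 Å, and C3-C5 is further along than C2-C6 at the transition state of path 1.

Energies next. Convention for all of them: the level is ωB97M-V/def2-TZVP//B3LYP-D3(BJ)/def2-SVP in the gas phase and the energies are given in electronic energy, unless something else is named; a barrier is counted from the separated molecules.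

Taking the paths in the same order, the calculation finds a 16.5 kcal/mol barrier in electronic energy above the separated molecules at ωB97M-V/def2-TZVP//B3LYP-D3(BJ)/def2-SVP in the gas phase on path 5. Its exo partner has an 18.9 kcal/mol barrier in electronic energy above the separated molecules at ωB97M-V/def2-TZVP//B3LYP-D3(BJ)/def2-SVP in the gas phase on path 6. The endo path on C5-C6 with C3 going to C6 comes to a 14.1 kcal/mol barrier in electronic energy above the separated molecules at ωB97M-V/def2-TZVP//B3LYP-D3(BJ)/def2-SVP in the gas phase on path 3. Back on the fluorinated bond, the barrier in electronic energy above the separated molecules at ωB97M-V/def2-TZVP//B3LYP-D3(BJ)/def2-SVP in the gas phase on path 5, 16.5 kcal/mol, and that on path 7, 16.0 kcal/mol, are about the same. The exo version shows an 18.6 kcal/mol barrier in electronic energy above the separated molecules at ωB97M-V/def2-TZVP//B3LYP-D3(BJ)/def2-SVP in the gas phase on path 8. Then the pair differing only in endo and exo: the barrier in electronic energy above the separated molecules at ωB97M-V/def2-TZVP//B3LYP-D3(BJ)/def2-SVP in the gas phase on path 1, 13.5 kcal/mol, is lower than that on path 2, 17.1 kcal/mol. The remaining exo path has a 17.4 kcal/mol barrier in electronic energy above the separated molecules at ωB97M-V/def2-TZVP//B3LYP-D3(BJ)/def2-SVP in the gas phase on path 4.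

Ends of the row: the lowest barriers in electronic energy above the separated molecules at ωB97M-V/def2-TZVP//B3LYP-D3(BJ)/def2-SVP in the gas phase in the series are about the same: 13.5 kcal/mol on path 1 and 14.1 kcal/mol on path 3. At the other end, the highest barriers in electronic energy above the separated molecules at ωB97M-V/def2-TZVP//B3LYP-D3(BJ)/def2-SVP in the gas phase in the series are about the same: 18.9 kcal/mol on path 6 and 18.6 kcal/mol on path 8. The spread is a range of 5.4 kcal/mol between the lowest and the highest value of the barrier in electronic energy above the separated molecules at ωB97M-V/def2-TZVP//B3LYP-D3(BJ)/def2-SVP in the gas phase in the series.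

What sets the transition states apart in charge? The fluorinated carbon is the obvious atom to check: computed, path 5 has C7 with a charge of 0.25 e at the transition state of path 5, and path 1 has C5 with a charge of -0.16 e at the transition state of path 1 on the carbon that C3 meets there. For the methylene end itself, in rising order of the charge on C3 at the transition state: path 5, -0.26 e, and path 6, -0.26 e, about the same; path 1, -0.23 e, and path 2, -0.23 e, and path 3, -0.23 e, and path 4, -0.23 e, and path 8, -0.23 e, and path 7, -0.22 e, about the same.

Product side, for the two endo paths on C5-C6: path 1 has a reaction energy of -43.8 kcal/mol in electronic energy between the separate, relaxed molecules of the two sides at ωB97M-V/def2-TZVP//B3LYP-D3(BJ)/def2-SVP in the gas phase on path 1. Path 3 has a reaction energy of -44.0 kcal/mol in electronic energy between the separate, relaxed molecules of the two sides at ωB97M-V/def2-TZVP//B3LYP-D3(BJ)/def2-SVP in the gas phase on path 3.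

Verdict on that pair: the barrier in electronic energy above the separated molecules at ωB97M-V/def2-TZVP//B3LYP-D3(BJ)/def2-SVP in the gas phase of path 3 and that of path 1 lie 0.6 kcal/mol apart, which counts as about the same. In short, path 1 and path 3 lie too close to name a winner.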